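Start with what each partner carries. In `C/[CH:3]=[S+:7]/[O-:1]` the carbon C3 holds a methyl group and one hydrogen, and it is double-bonded to S7. S7 in turn holds O1, with a formal positive charge on sulfur and a formal negative charge on oxygen. In `[CH:2]#[C:6]C(C)(C)C` the triple bond runs between C6, which holds the tert-butyl group, and C2, which holds one hydrogen. C3 and O1 are the two ends that can take up the alkyne, and the alkyne can go on in either orientation. That gives a fork, and each branch closes a ring of five atoms: C3, S7, O1 and the two alkyne carbons.

On the substituted carbon at oxygen path, C3-C2 and O1-C6 form, giving `C[C@H:3]1[CH:2]=[C:6](C(C)(C)C)[O:1][S:7]1`. Here the tert-butyl group sits on the ring carbon bonded to O1. On the substituted carbon at carbon path, C3-C6 and O1-C2 form, giving `C[C@H:3]1[S:7][O:1][CH:2]=[C:6]1C(C)(C)C`. Here C6, with its tert-butyl group, is bonded straight to C3, with its methyl group. On either branch C2-C6 drops to a double bond and C3-S7 drops to a single bond.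

The forecaster reasoned that C3 would be the nucleophilic end of the sulfur compound. It reasoned that the alkyne would have its largest orbital coefficient on the unsubstituted carbon C2. The forecaster argued that the best orbital match would therefore pair C3 with C2 and O1 with C6. It thought that the methyl and tert-butyl groups would have to approach each other closely on the substituted carbon at carbon path. The forecaster expected that the substituted carbon at oxygen path would have the lower barrier. The forecaster guessed a figure for the gap between the two barriers as well.

The level is ωB97M-V/def2-TZVP//B3LYP-D3(BJ)/def2-SVP in the gas phase and the energies are given in electronic energy, unless something else is named; a barrier is counted from the separated molecules. The blind forecast that the substituted carbon at oxygen path would have the lower barrier holds: the barrier in electronic energy above the separated molecules at ωB97M-V/def2-TZVP//B3LYP-D3(BJ)/def2-SVP in the gas phase on the substituted carbon at carbon path, 25.9 kcal/mol, is higher than that on the substituted carbon at oxygen path, 19.5 kcal/mol. On the size of the gap, the blind forecast of 3.5 kcal/mol for the gap by which the substituted carbon at oxygen path would lie below the other, both barriers taken in electronic energy above the separated molecules at ωB97M-V/def2-TZVP//B3LYP-D3(BJ)/def2-SVP in the gas phase, came out 2.9 kcal/mol too small.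

The substituted carbon at oxygen path is favoured over the substituted carbon at carbon path, of the paths computed. In the calculation, the barrier in electronic energy above the separated molecules at ωB97M-V/def2-TZVP//B3LYP-D3(BJ)/def2-SVP in the gas phase of the substituted carbon at carbon path lies 6.4 kcal/mol above that of the substituted carbon at oxygen path. Turning to the ring products, the reaction energy in electronic energy between the separate, relaxed molecules of the two sides at ωB97M-V/def2-TZVP//B3LYP-D3(BJ)/def2-SVP in the gas phase on the substituted carbon at carbon path, -48.0 kcal/mol, is higher than that on the substituted carbon at oxygen path, -53.9 kcal/mol.

What do the two transition states look like as the new bonds begin to form? The bond orders are of Wiberg's kind, in the IAO basis, at B3LYP-D3(BJ)/def2-SVP. The transition state is early in both paths.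

Take the substituted carbon at oxygen path, with C3-C2 and O1-C6 as its new bonds. C3-C2 stands at 38% of its change in bond order at the transition state of the substituted carbon at oxygen path, and O1-C6 stands at 21% of its change in bond order. At the transition state of the substituted carbon at oxygen path, O1-C6 is less advanced than C3-C2.

Now the other path, with C3-C6 and O1-C2 as its new bonds. C3-C6 stands at 31% of its change in bond order at the transition state of the substituted carbon at carbon path, and O1-C2 stands at 31% of its change in bond order. At the transition state of the substituted carbon at carbon path, C3-C6 and O1-C2 are about equally far along.

Setting the two side by side, the mean share of their change in bond order that the two forming bonds have made at the transition state of the substituted carbon at oxygen path, 30%, and that at the transition state of the substituted carbon at carbon path, 31%, are about the same. The balance between the two new bonds is the next thing to compare: the synchronicity at the transition state of the substituted carbon at oxygen path, 0.72, is smaller than that at the transition state of the substituted carbon at carbon path, 1.00.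

The two paths also have a second pair of barriers: the barrier in electronic energy above the separated molecules at B3LYP-D3(BJ)/def2-SVP in the gas phase on the substituted carbon at oxygen path, 8.7 kcal/mol, is lower than that on the substituted carbon at carbon path, 15.1 kcal/mol.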